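`N#C[C:4]1=[CH:5]C[CH:1]=[CH:2]1.COC[CH:8]=[S:6]`

The ring in which the bonds change holds six atoms, C5, C4, C2, C1, S6 and C8, and the step is drawn as `N#C[C:4]1=[CH:5]C[CH:1]=[CH:2]1.COC[CH:8]=[S:6]>>COC[C@H:8]1[C@@H:5]2C[C@@H:1]([CH:2]=[C:4]2C#N)[S:6]1`. The step drawn here, read from left to right, is a hetero-Diels-Alder reaction of a diene with a thiocarbonyl compound. Partner A is `N#C[C:4]1=[CH:5]C[CH:1]=[CH:2]1`, which bears C1, C2, C4 and C5, and partner B is `COC[CH:8]=[S:6]`, which bears S6 and C8.

Walk around that ring in the drawing. C5-C8 and C1-S6 are the two new bonds. C5-C4 drops to a single bond, C2-C1 drops to a single bond, and C8-S6 drops to a single bond, while C4-C2 rises to a double bond. The cyano group stands on C4, the ring atom bonded to both C5 and C2, and the methoxymethyl group stands on C8. A methylene group links C5 and C1 on both sides of the arrow.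

The drawing leaves several things open. How far have the new bonds come at the saddle point? Which partner gives electrons? Does anything stand between the two ends of the path? How high is the climb, and where does it end?

Start with the geometry. The optimised saddle point, which has a single imaginary frequency of 311i cm-1, is endo with the methoxymethyl group as reference, and it shows 2.23 Å for C5-C8 and 2.60 Å for C1-S6 at the transition state. To judge those distances, take the far end of the path, with a C5-C8 distance of 1.56 Å at the product end of the path and a C1-S6 distance of 1.89 Å.

Distances alone leave the progress of each bond open, and bond orders are needed as well. Here, bond orders are Wiberg bond orders in the IAO basis and charges are IAO charges, at B3LYP-D3(BJ)/def2-SVP. C5-C8 stands at 34% of its change in bond order at the transition state, and C1-S6 stands at 27% of its change in bond order. What of the bonds already drawn in the reactants? The calculation finds a bond order of 1.53 for C8-S6 at the transition state and a bond order of 1.28 for C4-C2. Where between reactant and product does this structure lie? This is an early transition state, and on average the two forming bonds stand at 31% of their change in bond order at the transition state.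

Next comes the direction of electron flow. Do the orbitals of the separate partners settle it? The gap from the HOMO of partner A to the LUMO of partner B at B3LYP-D3(BJ)/def2-SVP, 4.5 eV, and the gap from the HOMO of partner B to the LUMO of partner A at B3LYP-D3(BJ)/def2-SVP, 4.4 eV, are about the same. That sends us to the charges at the saddle point: partner A has given up 0.14 e of charge at the transition state, and partner B has taken up 0.14 e of charge at the transition state.

Is there an intermediate to look for? The path has a single stage.

That leaves the energies. For these, the setting, unless another is named: electronic energy, ωB97X-D/def2-TZVP//B3LYP-D3(BJ)/def2-SVP, the gas phase, with a barrier measured from the separated molecules. The climb comes out as a barrier of 4.3 kcal/mol above the separated molecules, in electronic energy at ωB97X-D/def2-TZVP//B3LYP-D3(BJ)/def2-SVP in the gas phase. The step ends with a reaction energy that comes to -34.6 kcal/mol between the separate, relaxed molecules of the two sides, in electronic energy at ωB97X-D/def2-TZVP//B3LYP-D3(BJ)/def2-SVP in the gas phase.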